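`c1c(C(N2CCCCC2)=O)cc2c(n1)[n:5]([c:7](n2)[NH:3][C:2](=[O:4])[c:6]1cc(C#N)ccc1)-c1cccc(c1)OC`

The bond C2-N3 is the part that moves, and it answers your question about this molecule: `c1c(C(N2CCCCC2)=O)cc2c(n1)[n:5]([c:7](n2)[NH:3][C:2](=[O:4])[c:6]1cc(C#N)ccc1)-c1cccc(c1)OC`. The motion is a turn around the bond from carbon to nitrogen of an N-aryl amide. C2 carries the carbonyl oxygen O4 and, through C2-C6, a benzene ring with a cyano group meta to C6. N3 carries H3 and, through C7-N3, an imidazole ring fused to a pyridine ring. Beside C7 stands N5, which bears a phenyl ring with a methoxy group, and the pyridine ring holds a carbonyl group bonded to the nitrogen of a piperidine ring. Both energies and geometries come from OrbMol v2, a neural network potential. Picture C2 with O4 and C6 as one frame, and N3 with H3 and C7 as another; the motion turns one frame against the other about C2-N3. All bonds survive, and start and end are drawn alike, leaving only the shape to follow.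

The drawing leaves the path open. Which atom keeps company with O4 at each end? Does N3 stay flat on the way over the top? Does C2-N3 keep its length? Do the ring systems stand still meanwhile? How tall is the climb, and how do the two ends compare?

Take O4 as your marker. The side of O4 is held by H3 in the first minimum and by C7 in the second minimum. In the first minimum the torsion angle O4-C2-N3-H3 is about 10°, at the transition state 73°, in the second minimum about 170°. At the transition state the torsion angle O4-C2-N3-C7 comes to -57°; it is about -155° in the first minimum and about -5° in the second minimum. At the transition state H3 and C7 straddle the carbonyl plane and lean toward O4. C2-N3 goes from 1.39 Å in the first minimum to 1.45 Å in the transition state and to 1.37 Å in the second minimum. In the first minimum the angle sum at N3 is 359°, at the transition state about 340°, in the second minimum 360°. The group joined through C7-N3 turns as well: the tilt about C7-N3, counted from flat, moves from about 10° through about 50° at the transition state to about 85°. The group joined through C2-C6 turns as well, and C2-C6 passes from 1.49 Å through 1.48 Å in the transition structure to 1.50 Å.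

The potential was trained to match ωB97M-V with def2-TZVPD. Now turn from shape to energy. Barriers start from the starting form, as gas-phase electronic energy. The turn crosses a 9.4 kcal/mol barrier. The path began from one starting conformer. Counted from the start, the final form is 1.2 kcal/mol higher, which leaves a return barrier of 8.2 kcal/mol. One path is what we have walked here. Only one of the two ways over the top was computed.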